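`c1ccc([CH:2]=[N+:4]=[N-:3])cc1.C[C:5]#[C:8]C>>C[C:5]1=[C:8](C)[N:3]=[N:4][C@@H:2]1c1ccccc1`

`C[CH:2]=[N+:4]=[N-:3].C[C:5]#[C:8]C>>C[C@@H:2]1[N:4]=[N:3][C:8](C)=[C:5]1C`

Each of the two reactions drawn here, read from left to right, is a 1,3-dipolar cycloaddition of a diazo compound to an alkyne.

A single group separates the two drawings: the phenyl member carries a phenyl ring on C2 where the methyl member carries a methyl group, and every other atom is common to both. In each member C2 is the carbon of the diazo compound and also bears one hydrogen. It is double-bonded to N4, the central nitrogen with the formal positive charge, which is in turn double-bonded to the terminal nitrogen N3 with the formal negative charge. The partner in both reactions is the same alkyne, whose triply bonded carbons C5 and C8 each bear a methyl group. Two bonds form, C2-C5 and N3-C8, and no bond breaks as drawn; C2-N4 drops to a single bond and C5-C8 drops to a double bond. The varied group sits directly on C2, an atom that gains a bond. Each product is a five-membered ring running C2, C5, C8, N3, N4, with double bonds between C5 and C8 and between N3 and N4, a methyl group on each of C5 and C8, and at C2 a hydrogen and the group of its member: phenyl in the phenyl member's product, methyl in the methyl member's.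

The barriers are told in electronic energy, all of them at B3LYP-D3(BJ)/def2-SVP; either member's barrier starts from the separated molecules; two barriers that lie 1.0 kcal/mol or less apart count as too close to call; no structure is optimised anew in the solvent model: the geometries are the gas-phase ones.

In the gas phase one finds a barrier of 15.7 kcal/mol for the phenyl member and of 15.0 kcal/mol for the methyl member, a gap of 0.7 kcal/mol: too close to call.

In a conductor-like polarizable continuum model of acetonitrile the barrier is 17.6 kcal/mol for the phenyl member and 16.4 kcal/mol for the methyl member; the methyl member's is the lower by 1.2 kcal/mol.

The phenyl member's barrier moves by +1.9 kcal/mol from the gas phase to the conductor-like model of acetonitrile, the methyl member's by +1.4 kcal/mol; the methyl member's barrier less the phenyl member's makes a gap of -0.7 kcal/mol before the change and of -1.2 kcal/mol after, a move of 0.5 kcal/mol.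

Taking the counted pairs of the class together, 326 pairs of 312 reactions, a single barrier moves by a median of 1.5 kcal/mol, the gap of a pair by a median of 0.6 kcal/mol, signs left aside; eight of ten gaps keep within 1.4 kcal/mol; the order that is called in the gas phase, in 225 pairs, stands in the conductor-like model of acetonitrile in 203, is turned round in 1 and is too close to call in 21; this pair is one of those counted.

When a further pair of the class is taken up, take the gap in the gas phase as the estimate of the gap in the conductor-like model of acetonitrile, usually to within 1.4 kcal/mol; a single barrier is another matter: its median move, 1.5 kcal/mol, is at least twice the gap's, 0.6 kcal/mol; none of these numbers says how accurate the continuum model is.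

Worked on this pair: a move of 0.5 kcal/mol, within the 1.4 kcal/mol that eight of ten keep; in the gas phase the two are too close to call; in the conductor-like model of acetonitrile the methyl member has the lower barrier.

How often such an estimate holds was counted on some computed cases of the class; for further cases it may hold less often.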